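What happens to the formyl group in this enol ester, and how high is the barrier on its way?

Good question, and the drawing already tells us a lot, so let us start there: `C/[C:2](=[CH:1]/[C:6](c1cccnc1)=[O:4])[O:3][CH:9]=O>>C[C:2](/[CH:1]=[C:6](/c1cccnc1)[O:4][CH:9]=O)=[O:3]`. On the left, C2 carries a methyl group and O3, and O3 carries the formyl group, whose carbon is C9. C2 is double-bonded to C1, which bears one hydrogen. C1 is joined to C6, and C6 carries a pyridine ring and the carbonyl oxygen O4. On the right, the formyl group stands on O4, and C2 with O3 forms a carbonyl group. Walk from O3 to O4 through the skeleton and you pass three carbons: C2, C1 and C6. C9 keeps its hydrogen and its doubly bonded oxygen on both sides of the drawing, and the pyridine ring and the methyl group stay on their carbons.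

So O4-C9 forms and O3-C9 breaks. In the chain, C2-O3 rises to a double bond and O4-C6 drops to a single bond. Likewise, C6-C1 rises to a double bond and C1-C2 drops to a single bond.

The step drawn here, read from left to right, is a 1,5-shift of an acyl group between the two oxygens of an enol ester of a 1,3-dicarbonyl compound.

Before we walk along the path, one convention: here the level is B3LYP-D3(BJ)/def2-SVP in the gas phase, energies are told in electronic energy and a barrier is measured from the minimum at the reactant end of the path, save where something else is named. For the bonds, the bond orders are of Wiberg's kind, in the IAO basis. The path has a single stage.

Now watch C9 and its two oxygens. What are the distances from C9 to O4 and O3 as the energy nears the top of the path? In the calculation, the point at 49% of the stretch of the path in which the bonds change has an electronic energy at B3LYP-D3(BJ)/def2-SVP in the gas phase of 10.2 kcal/mol above the minimum at the reactant end of the path, with 1.74 Å for O4-C9 (bond order 0.45), 1.62 Å for O3-C9 (0.61).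

How high is the top itself? The calculation finds a 10.5 kcal/mol barrier at B3LYP-D3(BJ)/def2-SVP in the gas phase, in electronic energy, above the minimum at the reactant end of the path. Right beside it stands an 11.8 kcal/mol barrier at ωB97M-V/def2-TZVP//B3LYP-D3(BJ)/def2-SVP in the gas phase, in electronic energy, above the minimum at the reactant end of the path.

Where does the transition state lie on the path? 54% of the stretch of the path in which the bonds change lies before the transition state.

And how far have the two bonds at C9 changed there? The two forming and breaking bonds have made 51% of their change in bond order at the transition state, on average: by that measure (under 40% early, over 60% late) it is central; where it lies on the way, in per cent of the stretch, is another measure.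

Now turn once again to C9, with O3 and O4 as its two partners. On the computed path, the point at 97% of the stretch of the path in which the bonds change has an electronic energy at B3LYP-D3(BJ)/def2-SVP in the gas phase of 2.5 kcal/mol above the minimum at the reactant end of the path, with 1.40 Å for O4-C9 (bond order 0.92), 2.30 Å for O3-C9 (0.09). For the step from one minimum to the other, the calculation has a reaction energy of 0.6 kcal/mol at B3LYP-D3(BJ)/def2-SVP in the gas phase, in electronic energy, between the minima at the two ends of the path.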